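`[CH2:7]=[CH2:9].C[CH:5](O)[CH:2](N)O`

C9-H2 and C7-H5 have to form, and C2-H2 and C5-H5 have to break. You can read that off this reaction: `[CH2:7]=[CH2:9].C[CH:5](O)[CH:2](N)O>>[CH3:9][CH3:7].C/[C:5](O)=[C:2](/N)O`. Two carbon-hydrogen bonds form, two carbon-hydrogen bonds break, a carbon-carbon single bond becomes a double bond and a carbon-carbon double bond becomes a single bond: this pattern the step shares with the other members of its class, steps that start from two molecules, all from a public data set, all recomputed at one level. Membership goes by the changing bonds and by which of them share an atom, not by what else the molecules bear; the largest member has 10 non-hydrogen atoms.

What are the two molecules? One is ethene: C7 and C9 are its two methylene ends, joined by the double bond, and they carry hydrogens alone. The other is a three-carbon chain. C5 stands in the middle of that chain and bears a methyl group, a hydroxyl group and the hydrogen H5. C2 stands at the end of the chain and bears an amino group, a hydroxyl group and the hydrogen H2. A single bond joins C2 and C5, and each of these two neighbouring carbons gives up one hydrogen, on a carbon that also carries a hydroxyl group.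

Which carbon of ethene takes which hydrogen? The C2-H2 bond breaks and C9-H2 forms; the C5-H5 bond breaks and C7-H5 forms. At the saddle point the reacting atoms form a ring of six atoms: C2, H2, C9, C7, H5 and C5.

What is new in the products? C2-C5 rises to a double bond, and C5 now bears just the methyl and hydroxyl groups, C2 just the amino and hydroxyl groups. C9-C7 drops to a single bond, and ethene has become ethane.

Both barriers count from the separated molecules, at B3LYP-D3(BJ)/def2-SVP, with geometries and harmonic frequencies of that level, as ideal gases at 298.15 K and 1 atm each; in this class two molecules meet at the saddle point. To the electronic barrier are added the changes in zero-point energy and thermal enthalpy and the entropy term, which is minus the temperature times the change in entropy. For this step the calculation gives 41.5 kcal/mol in electronic energy and 48.7 kcal/mol in free energy: its correction is +7.2 kcal/mol. The entropy term alone comes to +11.2 kcal/mol: at the saddle point two molecules move as one unit, and free motion has turned into vibration. 74 of this class's steps give a median correction of +8.1 kcal/mol; their middle four fifths span +7.2 kcal/mol to +9.0 kcal/mol; the step told here lies at the lower end of that range. The rule to carry over: electronic barrier plus 8.1 kcal/mol gives the barrier in free energy, within 0.9 kcal/mol for at least four in five counted steps. Tried on this step: 41.5 kcal/mol and 8.1 kcal/mol add up to 49.6 kcal/mol; the calculation gives 48.7 kcal/mol: 0.9 kcal/mol off, inside the margin. On the same geometries the more reliable ωB97M-V/def2-TZVP gives this step an electronic barrier of 53.1 kcal/mol.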